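The question is how high the barrier of the step `C[Si](C)(C)[C:4]1=[C:1](C)[CH2:7][C:8](=[O:6])[CH2:9]1>>C[Si](C)(C)[C:4]([C:1](C)=[CH2:7])=[CH2:9].[C-:8]#[O+:6]` stands, and which quantity the word barrier names.

C4 carries the trimethylsilyl group and C1 the methyl group, and these two carbons share the ring double bond. The reactant is a five-membered cyclic ketone. The methylene carbons C7 and C9 flank the carbonyl carbon C8, with C7 joined to C1 and C9 joined to C4. As drawn, C9-C8 and C7-C8 break, C9-C4 and C1-C7 rise to double bonds, and C4-C1 drops to a single bond. C8 departs with O6 as carbon monoxide.

As drawn, from left to right, this step is a cheletropic loss of carbon monoxide from a cyclic ketone to a diene.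

The forecaster reasoned that two sigma bonds would be traded for the third bond of carbon monoxide and the conjugation of the diene. It judged that trade unfavourable in electronic energy. It thought the triple bond too weak to repay both sigma bonds. From the structures one would expect an uphill reaction energy. The forecaster pictured a concerted saddle point with both bonds stretched at once, and it expected the barrier to reflect that.

Now for the energies. What follows is electronic energy at ωB97M-V/def2-TZVP on geometries from B3LYP-D3(BJ)/def2-SVP in the gas phase wherever nothing else is named, with each barrier counted from the reactant at its lowest located minimum.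

The calculation gives the step a 57.8 kcal/mol barrier in electronic energy above the reactant at its lowest located minimum at ωB97M-V/def2-TZVP//B3LYP-D3(BJ)/def2-SVP in the gas phase. The blind forecast of 46.0 kcal/mol for the barrier in electronic energy above the reactant at its lowest located minimum at ωB97M-V/def2-TZVP//B3LYP-D3(BJ)/def2-SVP in the gas phase was 11.8 kcal/mol too low.

That figure is the bare electronic one, and the other kinds of energy come next. Adding the vibrational ground state, the step has a 55.8 kcal/mol barrier in electronic energy with zero-point energy above the reactant at its lowest located minimum at ωB97M-V/def2-TZVP//B3LYP-D3(BJ)/def2-SVP in the gas phase.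

The enthalpy of activation is the difference in enthalpy between the saddle point and the reactant, which adds zero-point and thermal energy to the electronic difference.

In these terms the climb comes out as a 56.0 kcal/mol barrier in enthalpy above the reactant at its lowest located minimum at ωB97M-V/def2-TZVP//B3LYP-D3(BJ)/def2-SVP in the gas phase. Passing to free energy, the calculation has a 55.6 kcal/mol barrier in free energy (harmonic, 1 atm) above the reactant at its lowest located minimum at ωB97M-V/def2-TZVP//B3LYP-D3(BJ)/def2-SVP in the gas phase. The other standard state gives a 55.6 kcal/mol barrier in free energy (harmonic, 1 M) above the reactant at its lowest located minimum at ωB97M-V/def2-TZVP//B3LYP-D3(BJ)/def2-SVP in the gas phase. Treating the low modes separately yields a 55.6 kcal/mol barrier in free energy (low modes after Grimme, 1 atm) above the reactant at its lowest located minimum at ωB97M-V/def2-TZVP//B3LYP-D3(BJ)/def2-SVP in the gas phase. With that treatment and the other standard state, the step has a 55.6 kcal/mol barrier in free energy (low modes after Grimme, 1 M) above the reactant at its lowest located minimum at ωB97M-V/def2-TZVP//B3LYP-D3(BJ)/def2-SVP in the gas phase.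

The geometries now stay fixed while the method changes. With the saddle point and the minima on both sides kept as optimised at B3LYP-D3(BJ)/def2-SVP, the barrier in electronic energy above the reactant at its lowest located minimum in the gas phase comes to 55.6 kcal/mol at B3LYP-D3(BJ)/def2-SVP, 62.8 kcal/mol at PBE0-D3(BJ)/def2-SVP, 59.3 kcal/mol at PBE0-D3(BJ)/def2-TZVP, 60.7 kcal/mol at ωB97X-D/def2-TZVP and 57.8 kcal/mol at ωB97M-V/def2-TZVP.

The same comparison can be made one method at a time. Set against B3LYP-D3(BJ)/def2-SVP, PBE0-D3(BJ)/def2-SVP//B3LYP-D3(BJ)/def2-SVP raises the barrier, counted from the reactant at its lowest located minimum, by 7.2 kcal/mol, both in electronic energy in the gas phase. Set against B3LYP-D3(BJ)/def2-SVP, PBE0-D3(BJ)/def2-TZVP//B3LYP-D3(BJ)/def2-SVP raises the barrier, counted from the reactant at its lowest located minimum, by 3.7 kcal/mol, both in electronic energy in the gas phase. Set against B3LYP-D3(BJ)/def2-SVP, ωB97X-D/def2-TZVP//B3LYP-D3(BJ)/def2-SVP raises the barrier, counted from the reactant at its lowest located minimum, by 5.0 kcal/mol, both in electronic energy in the gas phase.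

What remains is where the step leads. The path ends with a 25.8 kcal/mol reaction energy in electronic energy between the minima at the two ends of the path at ωB97M-V/def2-TZVP//B3LYP-D3(BJ)/def2-SVP in the gas phase. The geometry's own method gives a 30.0 kcal/mol reaction energy in electronic energy between the minima at the two ends of the path at B3LYP-D3(BJ)/def2-SVP in the gas phase. The fully parted products show a 27.7 kcal/mol reaction energy in electronic energy between the separate, relaxed molecules of the two sides at ωB97M-V/def2-TZVP//B3LYP-D3(BJ)/def2-SVP in the gas phase. The blind forecast of 20.0 kcal/mol for the reaction energy in electronic energy between the separate, relaxed molecules of the two sides at ωB97M-V/def2-TZVP//B3LYP-D3(BJ)/def2-SVP in the gas phase was 7.7 kcal/mol too low.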